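In `CC(C)(c1ccc(Br)cc1)[C:1]#[CH:6].C[B:8](Cl)[Cl:9]>>CC(C)(c1ccc(Br)cc1)/[C:1](=[CH:6]/[B:8](C)Cl)[Cl:9]` the bonds to be made are C6-B8 and C1-Cl9, and the bond to be broken is B8-Cl9. C6 is the alkyne end that carries the hydrogen; C1 is the alkyne carbon joined to the quaternary carbon with its two methyl groups and its bromine-bearing ring. B8 starts with a methyl group and two chlorines and ends with the methyl group, one chlorine and C6. Cl9 is the chlorine that changes partner: it leaves boron and ends on C1. C6-C1, drawn triple on the left, is drawn double on the right. The step drawn here, read from left to right, is a haloboration of an alkyne, boron and the halogen adding to one side over four centres.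

A careful reader asks where any energy for this step comes from. The saddle point and the minima on both sides were optimised at B3LYP-D3(BJ)/def2-SVP. Every other level named below is a single point on those geometries. That leaves three questions open. How high is the barrier at the level of the geometry? What happens to that number at each other level, and by how much? What does the reaction energy come to at each? Energies are given in electronic energy at B3LYP-D3(BJ)/def2-SVP in the gas phase and a barrier is counted from the separated molecules, unless something else is named.

The shifts need settling before the barriers themselves. What does exchanging the basis set alone do? From B3LYP-D3(BJ)/def2-SVP to B3LYP-D3(BJ)/def2-TZVP//B3LYP-D3(BJ)/def2-SVP the barrier, counted from the separated molecules, rises by 4.2 kcal/mol; both barriers are in electronic energy in the gas phase. The next check takes a different functional and a different basis set at once: from B3LYP-D3(BJ)/def2-SVP to M06-2X/6-31G(d)//B3LYP-D3(BJ)/def2-SVP the barrier, counted from the separated molecules, rises by 3.8 kcal/mol; both barriers are in electronic energy in the gas phase. A third functional comes next: from B3LYP-D3(BJ)/def2-SVP to PBE0-D3(BJ)/def2-TZVP//B3LYP-D3(BJ)/def2-SVP the barrier, counted from the separated molecules, rises by 1.1 kcal/mol; both barriers are in electronic energy in the gas phase. The last functional appears with two basis sets, and each needs its own check. With the basis set of the geometry, from B3LYP-D3(BJ)/def2-SVP to ωB97X-D/def2-SVP//B3LYP-D3(BJ)/def2-SVP the barrier, counted from the separated molecules, rises by 3.0 kcal/mol; both barriers are in electronic energy in the gas phase. With the other one, from B3LYP-D3(BJ)/def2-SVP to ωB97X-D/def2-TZVP//B3LYP-D3(BJ)/def2-SVP the barrier, counted from the separated molecules, rises by 6.8 kcal/mol; both barriers are in electronic energy in the gas phase.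

A shift alone leaves the starting number open. Where do the barriers stand, in the same order of levels? On the geometries optimised at B3LYP-D3(BJ)/def2-SVP, the saddle point's and those of the minima on both sides, the barrier in electronic energy above the separated molecules in the gas phase comes to 7.3 kcal/mol at B3LYP-D3(BJ)/def2-SVP, 11.5 kcal/mol at B3LYP-D3(BJ)/def2-TZVP, 11.1 kcal/mol at M06-2X/6-31G(d), 8.4 kcal/mol at PBE0-D3(BJ)/def2-TZVP, 10.3 kcal/mol at ωB97X-D/def2-SVP and 14.1 kcal/mol at ωB97X-D/def2-TZVP.

One quantity is still open: the energy between the two sides of the drawn reaction, taken level by level in that order. The list opens with a reaction energy that comes to -21.5 kcal/mol in electronic energy between the separate, relaxed molecules of the two sides at B3LYP-D3(BJ)/def2-SVP in the gas phase and a reaction energy that comes to -17.6 kcal/mol in electronic energy between the separate, relaxed molecules of the two sides at B3LYP-D3(BJ)/def2-TZVP//B3LYP-D3(BJ)/def2-SVP in the gas phase. It continues with a reaction energy that comes to -19.6 kcal/mol in electronic energy between the separate, relaxed molecules of the two sides at M06-2X/6-31G(d)//B3LYP-D3(BJ)/def2-SVP in the gas phase and a reaction energy that comes to -21.8 kcal/mol in electronic energy between the separate, relaxed molecules of the two sides at PBE0-D3(BJ)/def2-TZVP//B3LYP-D3(BJ)/def2-SVP in the gas phase. It closes with a reaction energy that comes to -20.6 kcal/mol in electronic energy between the separate, relaxed molecules of the two sides at ωB97X-D/def2-SVP//B3LYP-D3(BJ)/def2-SVP in the gas phase and a reaction energy that comes to -17.3 kcal/mol in electronic energy between the separate, relaxed molecules of the two sides at ωB97X-D/def2-TZVP//B3LYP-D3(BJ)/def2-SVP in the gas phase.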